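Student: What happens along this step, atom by atom, and how high is its barrier?

Tutor: Which two atoms have to meet, and what does the chain between them do meanwhile? Begin with the drawing: `C[C:4]#[N+:1][N-:7]/[CH:8]=[N:6]/c1ccc(C#N)cc1>>C[c:4]1[n:1][n:7][cH:8][n:6]1-c1ccc(C#N)cc1`. The step drawn here, read from left to right, is a ring closure of an N-imidoyl nitrile imine to a 4H-1,2,4-triazole.

Read the left side along the chain. C4 carries a methyl group and a triple bond to N1, which has the formal plus charge. N1 is joined to N7, which has the formal minus charge. N7 is joined to C8, a carbon with one hydrogen, and C8 has a double bond to N6. N6 bears a benzene ring with a cyano group at its para position. The two ends of this five-atom chain are C4 and N6, and each end holds a substituent. One new bond has to form, C4-N6, and it closes a five-membered ring. The drawing shows no bond being lost outright, yet the chain is rewritten: C4-N1 is triple on the left and double on the right, C8-N6 drops to a single bond, and N7-C8 rises to a double bond. The formal charges are gone on the right.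

One note for what comes next: charges are IAO charges and bond orders are Wiberg bond orders in the IAO basis, at B3LYP-D3(BJ)/def2-SVP.

How long is the forming bond at the saddle point? The optimised structure has C4-N6 measuring 2.44 Å at the transition state. The finished ring has C4-N6 measuring 1.39 Å at the product end of the path. In bond order, the calculation finds C4-N6 with a bond order of 0.19 at the transition state. C4-N6 has covered 12% of the way to its product bond order.

What about the bonds inside the chain? The same structure has C4-N1 with a bond order of 2.30, C8-N6 with a bond order of 1.60 and N7-C8 with a bond order of 1.29.

Does charge move on the two atoms that are bonding? For the carbon end there is 0.12 e on C4 at the reactant end of the path beside 0.18 e on C4 at the transition state. For the nitrogen end there is -0.36 e on N6 at the reactant end of the path beside -0.35 e on N6 at the transition state.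

Where on the path does all this put the saddle point? This is an early transition state. The path has a single stage.

Now your second question, the height. For the energies, energies are given in electronic energy at B3LYP-D3(BJ)/def2-TZVP//B3LYP-D3(BJ)/def2-SVP in the gas phase and a barrier is counted from the minimum at the reactant end of the path, unless something else is named. How much does the height depend on the method? The barrier in electronic energy above the minimum at the reactant end of the path in the gas phase, always with the saddle point and the minima on both sides as optimised at B3LYP-D3(BJ)/def2-SVP, comes to 6.6 kcal/mol at B3LYP-D3(BJ)/def2-SVP, 6.9 kcal/mol at B3LYP/6-31G(d), 5.4 kcal/mol at B3LYP-D3(BJ)/6-31G(d), 6.7 kcal/mol at PBE0-D3(BJ)/def2-SVP and 6.4 kcal/mol at B3LYP-D3(BJ)/def2-TZVP.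

And with a solvent model around the molecule? The barrier, counted from the reactant at its lowest located minimum, moves by 0.7 kcal/mol on the way from the gas phase into the SMD (solvation model based on density) continuum model of acetonitrile, at B3LYP-D3(BJ)/def2-SVP, in electronic energy: the two values count as about the same.

Where does the step end? The closed ring lies at a -44.3 kcal/mol reaction energy in electronic energy between the minima at the two ends of the path at B3LYP-D3(BJ)/def2-TZVP//B3LYP-D3(BJ)/def2-SVP in the gas phase. On the same geometries the more reliable ωB97M-V/def2-TZVP gives this step a reaction energy of -53.1 kcal/mol.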